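Look at the drawn structures with me before anything else. The reactant `O=[C:3]1C[C:6](O)=[C:7](O)C[O:4]1` is a six-membered ring. In it the carbonyl carbon C3 is bonded to the ring oxygen O4, and a methylene group joins C3 to C6. C6 and C7 share a double bond, and each of them carries a hydroxyl group. A second methylene group links C7 to O4. Now the product, `O=[C:3]1C[C@@:6]1(O)[C@:7]1(O)C[O:4]1`. What has happened to the ring? It has become two three-membered rings joined through C6 and C7. One ring holds the carbonyl carbon, the other holds O4.

Which bonds must change for that? C3-C6 forms and closes the carbon ring. C7-O4 forms and closes the oxygen ring. C3-O4 breaks. C7-C6 drops to a single bond. The four reacting atoms C3, C6, C7 and O4 form a four-membered ring at the transition state.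

What would you expect from the structures alone? A forecaster who saw no number reasoned that the product should lie well above the reactant in energy, since two small rings are made and what it mistook for one conjugated system is given up; in fact the methylene groups separate the C7-C6 double bond from the ester group. The forecaster concluded that the transition state should therefore be late. The forecaster pictured C6 pushing in on C3 and expected C3-O4 to stretch in response, with O4 as the natural leaving group of the carbonyl carbon. It reasoned that O4 would swing over to C7 only afterwards, so that C3-O4 would change before C7-O4. The forecaster thought the path would pass one transition state but run in two stages. From the two small rings and the loss of that supposed conjugated system it guessed a costly barrier.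

Now walk along the path. Two conventions are needed here: what follows is electronic energy at B3LYP-D3(BJ)/def2-SVP in the gas phase wherever nothing else is named, with each barrier counted from the minimum at the reactant end of the path, and by bond order is meant the Wiberg bond order in the IAO basis. Where do the three bonds around O4 and C3 stand near the start of the stretch? The calculation gives this answer: 24% into the stretch of the path in which the bonds change, the electronic energy at B3LYP-D3(BJ)/def2-SVP in the gas phase stands at 43.4 kcal/mol above the minimum at the reactant end of the path; C3-C6 is 2.10 Å long (bond order 0.11), C7-O4 is 2.35 Å long (0.03), C3-O4 is 1.43 Å long (0.91).

Next, keep your eye on O4, which sits between the carbon it gives up and the carbon it is to bond with. Beyond the top of the path, 76% into that stretch the energy stands at 94.1 kcal/mol; C3-C6 is 1.51 Å long (bond order 0.85), C7-O4 is 1.96 Å long (0.46), C3-O4 is 2.23 Å long (0.14).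

Where is the top itself? The calculation finds that the transition state lies at 65% of the stretch of the path in which the bonds change. On its position: the blind forecast that the transition state would be late holds: judged by how far the bond changes have come, the transition state is late.

Which bond comes when? For the two bonds at O4 the calculation says that C3-O4 reaches half of its change at 49% of the stretch of the path in which the bonds change, while C7-O4 reaches half of its change at 76% of that stretch. On the sequence: the blind forecast that C3-O4 would change before C7-O4 along the path holds: along the path C3-O4 changes before C7-O4. For the new carbon-carbon bond, along the path C3-C6 changes before C7-O4. On the shape of the path: the blind forecast that the path would run in two stages does not hold: along the path the bonds change in one stage.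

How high is the climb? The calculation gives a barrier of 97.1 kcal/mol in electronic energy above the minimum at the reactant end of the path at B3LYP-D3(BJ)/def2-SVP in the gas phase. Energies recomputed on the same geometries give a barrier of 98.0 kcal/mol in electronic energy above the minimum at the reactant end of the path at ωB97M-V/def2-TZVP//B3LYP-D3(BJ)/def2-SVP in the gas phase. On the height: the blind forecast of 62.0 kcal/mol for the barrier in electronic energy above the minimum at the reactant end of the path at B3LYP-D3(BJ)/def2-SVP in the gas phase was 35.1 kcal/mol too low.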